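Exam question: for `Fc1cccc([N:2]=[N+:6]=[N-:7])c1.C[C:9](CC#N)=[CH2:5]>>C[C@:9]1(CC#N)[N:2](c2cccc(F)c2)[N:6]=[N:7][CH2:5]1`, how high is the barrier, how long are the two forming bonds at the transition state, and what does that transition state look like?

On seeing the structures, the forecaster reasoned that the azide would have to bend and that the alkene would have to give up part of its double bond. As drawn, from left to right, this step is a 1,3-dipolar cycloaddition of an azide to an alkene. Partner A is `[N-:7]=[N+:6]=[N:2]c1cccc(F)c1`, which bears N2, N6 and N7, and partner B is `[CH2:5]=[C:9](C)CC#N`, which bears C5 and C9.

The drawing gives the rest. N2 carries the fluorinated ring, N6 is the central nitrogen and N7 the terminal one, while C5 is the methylene end of the alkene and C9 carries a methyl group and a cyanomethyl group. The fluorine stands meta to the azide on the ring. Two bonds form, N2-C9 and N7-C5, and the new ring runs through N2, N6, N7, C5 and C9. C9-C5 drops to a single bond, and N2-N6 drops to a single bond as well.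

The forecaster thought that the meta fluorine would sharpen the electrophilic character of the azide a little. It reasoned that the methylene between the cyano group and the alkene would insulate the two from each other. The forecaster judged the fluorine effect to be small and based its barrier on the bending of the azide and the partial loss of the double bond. The forecaster expected the two forming bonds to differ at the transition state. It reasoned that the bond at the methylene carbon C5 would be the shorter, since that end should be the easier one to reach. The forecaster expected the bond at C9 to be the longer, since that carbon should end up quaternary and N2 would carry the arene. The forecaster pictured both forming bonds still above their final lengths and the alkene only partly pyramidalized. The forecaster concluded that the transition state would be central.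

The calculation locates a transition state with a single imaginary frequency of 384i cm-1. The path has a single stage. The optimised saddle point has N2-C9 at 2.21 Å at the transition state. On this distance, the forecast of 2.35 Å for N2-C9 came out 0.14 Å too long, which counts as a hit. The second new bond appears with N7-C5 at 2.05 Å. The forecast of 2.15 Å for N7-C5 came out 0.10 Å too long, which counts as a hit. The finished ring has N2-C9 at 1.48 Å at the product end of the path and N7-C5 at 1.47 Å. N2-C9 makes up 38% of the stretching of the two forming bonds in the imaginary mode, and N7-C5 makes up 62% of the stretching of the two forming bonds in the imaginary mode.

The bond orders are of Wiberg's kind, in the IAO basis and the charges are IAO charges, at B3LYP-D3(BJ)/def2-SVP. How far have the bonds come? The forming pair shows a bond order of 0.29 for N2-C9 at the transition state and a bond order of 0.42 for N7-C5. Among the bonds already present, the structure has a bond order of 1.36 for N2-N6, a bond order of 1.49 for C9-C5 and a bond order of 2.09 for N7-N6. N2-C9 stands at 31% of its change in bond order, and N7-C5 stands at 42% of its change in bond order. On average the two forming bonds stand at 36% of their change in bond order, and the structure has a synchronicity of 0.85 at the transition state. As for the look of the transition state, the blind forecast that the transition state would be central does not hold: this is an early transition state.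

Between the two molecules, partner B has given up 0.08 e of charge at the transition state, and partner A has taken up 0.08 e of charge at the transition state.

For the energies, the setting, unless another is named: electronic energy, ωB97M-V/def2-TZVP//B3LYP-D3(BJ)/def2-SVP, the gas phase, with a barrier measured from the separated molecules. Partner A needs 23.8 kcal/mol of electronic energy to distort partner A into its transition-state shape at B3LYP-D3(BJ)/def2-SVP in the gas phase. Partner B needs 9.9 kcal/mol of electronic energy to distort partner B into its transition-state shape at B3LYP-D3(BJ)/def2-SVP in the gas phase. The distorted pair then shows an electronic interaction energy of -21.5 kcal/mol between the two distorted partners at the transition state at B3LYP-D3(BJ)/def2-SVP in the gas phase. The whole step comes to a -28.2 kcal/mol reaction energy at ωB97M-V/def2-TZVP//B3LYP-D3(BJ)/def2-SVP in the gas phase, in electronic energy, between the separate, relaxed molecules of the two sides. The climb to the saddle point comes out as a barrier of 12.3 kcal/mol at B3LYP-D3(BJ)/def2-SVP in the gas phase, in electronic energy, above the separated molecules. The height asked for at the start is a barrier of 18.9 kcal/mol at ωB97M-V/def2-TZVP//B3LYP-D3(BJ)/def2-SVP in the gas phase, in electronic energy, above the separated molecules. The blind forecast of 20.5 kcal/mol for the barrier in electronic energy above the separated molecules at ωB97M-V/def2-TZVP//B3LYP-D3(BJ)/def2-SVP in the gas phase came out 1.6 kcal/mol too high, which counts as a hit.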